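Two molecules stand on the reactant side of `CO[C:3](C)=[CH2:1].[H]/N=[CH:9]/[NH2:8]>>[H]/N=[CH:9]/[CH2:1][C:3](C)(OC)[NH2:8]`. One is an enol ether: a terminal methylene group doubly bonded to a carbon that carries a methyl and a methoxy group. The other is a formamidine, an amino group and an imine nitrogen on one carbon. In the product C1-C9 forms, C3-N8 forms and N8-C9 breaks. As for names, partner A is `[H]/N=[CH:9]/[NH2:8]`, which bears N8 and C9, and partner B is `[CH2:1]=[C:3](C)OC`, which bears C1 and C3. In the calculation the reactant end of the path is one complex in which the two partners lie side by side.

In e, and in the order reactant end of the path, transition state, product end, the labelled atoms bear these IAO charges, at B3LYP-D3(BJ)/def2-SVP: C9 0.14, 0.14, 0.06; N8 -0.49, -0.41, -0.56; C3 0.22, 0.34, 0.33; C1 -0.41, -0.39, -0.29.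

C3 is the alkene carbon with the methoxy and methyl groups on it, and on the way to the transition state C3 has become more positive by 0.12 e: the largest such shift among the labelled atoms.

Once more in the order reactant end of the path, transition state, product end, the bonds that change have these Wiberg orders (IAO basis, at B3LYP-D3(BJ)/def2-SVP): C1-C9 0.00, 0.68, 1.02; C3-N8 0.00, 0.47, 1.05; N8-C9 1.21, 0.87, 0.01; C3-C1 1.83, 1.10, 0.94.

C1 is the methylene end of the enol ether, C9 the amidine carbon and N8 the amino nitrogen attached to it; at the transition state C1-C9, which forms, has gone through 67% of its change in bond order, the most among the bonds that form or break, and N8-C9, which breaks, through 28%, the least. The reacting atoms C1, C3, N8 and C9 make a ring of four atoms at the transition state. In the mode that belongs to the single imaginary frequency of 484i cm-1 at the transition state, C3-N8 has the largest share of the stretching of the three forming and breaking bonds: 76%. Both the enol ether and the amidine have to be bent out of their resting shapes to make that ring: to reach its shape at the transition state partner A needs 36.3 kcal/mol of electronic energy and partner B 23.2 kcal/mol at B3LYP-D3(BJ)/def2-SVP in the gas phase: the larger part of the distortion is partner A's. Between the deformed amidine and the deformed enol ether the computed structure has an electronic interaction energy of -3.5 kcal/mol between the two distorted partners at the transition state at B3LYP-D3(BJ)/def2-SVP in the gas phase. The Wiberg orders of an atom's own changing bonds, summed at the reactant end of the path, then at the transition state, then at the product end: C3 (C3-N8 and C3-C1): 1.83, 1.57, 1.99, with its lowest value at the transition state. For inserting the alkene carbons into the amidine's bond to its amino group, the calculation gives a barrier of 58.7 kcal/mol in electronic energy above the separated molecules at ωB97M-V/def2-TZVP//B3LYP-D3(BJ)/def2-SVP in the gas phase.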